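`C[C:8](=[O:5])[C:9](c1ccncc1)=[C:10]=[O:4].FC(F)(F)[CH:1]=[O:2]>>C[C:8]1=[C:9](c2ccncc2)[C:10](=[O:4])[O:2][C@H:1](C(F)(F)F)[O:5]1`

`C[C:8](=[O:5])[C:9](c1ccncc1)=[C:10]=[O:4].C[CH:1]=[O:2]>>C[C:8]1=[C:9](c2ccncc2)[C:10](=[O:4])[O:2][C@H:1](C)[O:5]1`

Taken from left to right as drawn, the one reaction is a [4+2] cycloaddition of an alpha-oxoketene with a carbonyl compound to a 1,3-dioxin-4-one and so is the other.

The trifluoromethyl member and the methyl member start from the same alpha-oxoketene. Its central carbon C9 carries a pyridyl ring and is doubly bonded to the ketene carbon C10, which bears O4; the third neighbour of C9 is the acetyl carbon C8, which is doubly bonded to O5 and carries a methyl group. The second molecule on the left-hand side is an aldehyde with C1 doubly bonded to O2: trifluoroacetaldehyde in the trifluoromethyl member, acetaldehyde in the methyl member. The right-hand side of each reaction holds one molecule, with a six-membered ring of the atoms C1, O2, C10, C9, C8 and O5. Two bonds are new there, O5-C1 and C10-O2. No link between two atoms is gone altogether, but O5-C8 drops to a single bond, C9-C10 drops to a single bond, and C1-O2 drops to a single bond, while C8-C9 rises to a double bond. The one group that is changed stands on C1: a trifluoromethyl group in the trifluoromethyl member, a methyl group in the methyl member. On both sides it sits directly on an atom whose bonds change: on the left-hand side on the carbonyl carbon C1, on the right-hand side on the ring carbon C1 between O2 and O5.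

A difference of 1.0 kcal/mol or less is too close to call; above that, the lower reaction energy is the more negative or less positive one; either member's reaction energy is a difference between the separate, relaxed molecules of the two sides: right-hand side less left-hand side; the four numbers rest on the structures optimised in the gas phase; the reaction energies compared are electronic ones, from the single level B3LYP-D3(BJ)/def2-SVP.

The reaction energies in the gas phase are -36.7 kcal/mol (the trifluoromethyl member) and -35.5 kcal/mol (the methyl member); the two differ by 1.2 kcal/mol, with the trifluoromethyl member the lower.

The trifluoromethyl member's reaction energy in a conductor-like polarizable continuum model of toluene amounts to -36.0 kcal/mol, the methyl member's to -34.6 kcal/mol: a difference of 1.4 kcal/mol, and the trifluoromethyl member lies lower.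

On paper, the methyl member's reaction forwards and the trifluoromethyl member's backwards add up to an exchange, whose energy is the methyl member's reaction energy less the trifluoromethyl member's.

The shifts from the gas phase to the conductor-like model of toluene are +0.7 kcal/mol (the trifluoromethyl member) and +0.9 kcal/mol (the methyl member): the difference goes from +1.2 kcal/mol to +1.4 kcal/mol, a change of 0.2 kcal/mol.

For this class the count runs over 824 pairs, which draw on 468 reactions: by size, reaction energies shift by 0.9 kcal/mol in the median and differences change by 0.3 kcal/mol; eight in ten differences change by no more than 0.6 kcal/mol; a lower member is named in the gas phase in 551 pairs; in the conductor-like model of toluene that member stays lower in 524, gives way in none, and the call is too close in 27; this pair was itself counted.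

Given a further pair from this class, the difference in the gas phase serves as the estimate in the conductor-like model of toluene, to within 0.6 kcal/mol eight times out of ten; of the 551 ranked pairs the ranking survives in 524; single reaction energies are shifted at least twice as much, 0.9 kcal/mol against 0.3 kcal/mol in the median; agreement between the two settings is counted; the accuracy of the continuum model is a separate matter.

This pair: a change of 0.2 kcal/mol in the difference, within the 0.6 kcal/mol that covers eight pairs in ten; the ranking is the same both times: the trifluoromethyl member lies lower in the gas phase and in the conductor-like model of toluene.

How often such an estimate holds was counted on some computed cases of the class; for further cases it may hold less often.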